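Study notes, groups read off the drawing, `c1cccc2[C@@]3(C(=O)Nc21)C[C@@H]([N:6](C3)CCC[CH2:7][Br:9])C(=O)N(C)C>>c1cccc2NC([C@]3(c21)C[C@H](C(N(C)C)=O)[N+:6]1(C3)CCC[CH2:7]1)=O.[Br-:9]`: N6 carries three carbons, namely a ring methylene, the ring carbon bearing the dimethylamide group, and a four-carbon chain. That chain carries Br9 on its terminal methylene, C7. N6-C7 forms and C7-Br9 breaks. What happens here is a displacement of bromide by an amine of the same chain, which closes a ring. The product gains a new ring of five atoms. In the product N6 has four carbon neighbours and a formal positive charge, and bromide stands beside it as the anion.

What would one expect from these structures? The forecaster reasoned that a neutral molecule going to a cation and an anion would pay heavily for the charge separation. That cost should put the transition state late, with C7-Br9 strongly stretched and N6-C7 fairly short. The forecaster thought the four-carbon tether would favour the closure. The forecaster expected the dimethylamide group to trim the nucleophilicity of N6 slightly, and it thought the nearby positive nitrogen would hold the departing bromide by direct attraction. The forecaster judged that the tether and this attraction would offset part of the charge cost in the barrier.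

Now the geometry. The optimised reactant has C7-Br9 measuring 1.95 Å at the reactant end of the path. The saddle point shows N6-C7 of length 1.98 Å and C7-Br9 at 2.56 Å at the transition state. For the forming bond, the forecast of 2.08 Å for N6-C7 ended up 0.10 Å too long. The forecast of 2.58 Å for C7-Br9 proved 0.02 Å too long. On the product side the calculation gives N6-C7 at 1.51 Å at the path's product end.

How far has each bond changed at the saddle point? Wiberg bond orders stem from GFN2-xTB. The saddle point carries a bond order of 0.38 for N6-C7 at the saddle point and a bond order of 0.50 for C7-Br9.

Next, how high is the step, and where does it come out?

The source of the coordinates and energies is the neural network potential OrbMol v2. Barriers start from the starting minimum, in gas-phase free energy (1 atm, 298 K, low modes after Grimme), if nothing else is said. The calculation finds a barrier of 30.9 kcal/mol. The blind guess of 24.0 kcal/mol for the barrier ended up 6.9 kcal/mol too low. For the two minima, my notes get a reaction energy of 10.6 kcal/mol, between the path's two minima, with the products together as an ion pair. The barrier is that of one starting conformer. The potential was fitted to ωB97M-V with def2-TZVPD. The reaction energy is uphill only because nothing solvates the ions in the gas phase: in a polar solvent such a ring closure runs downhill, to the ammonium salt.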